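In `CC(C)(C)O/[CH:8]=[CH:4]/[CH2:3][B:7](C)C>>CC(C)(C)O[C@H:8]([B:7](C)C)[CH:4]=[CH2:3]`, the bond to be made is B7-C8 and the bond to be broken is B7-C3. The step drawn here, read from left to right, is a 1,3-borotropic shift of an allylboron compound. The reactant is a neutral, acyclic molecule built on a chain of three carbon atoms, C3, C4 and C8. C3 is a methylene carbon, bonded to C4 and to B7. C4 bears one hydrogen and is joined to C8 by a double bond, drawn with the E geometry. C8 bears one hydrogen and the oxygen of a tert-butoxy group. The reactant is an enol ether. B7 is a three-coordinate boron atom with no formal charge, and it carries two methyl groups besides C3. The reactant has no stereocentre; its one stereochemical feature as drawn is the E double bond. In the same step as the exchange of carbon partners at boron, the C3-C4 bond rises to a double bond and the C4-C8 bond drops to a single bond. The two methyl groups remain on B7, the tert-butoxy group remains on C8, and every hydrogen atom remains on its carbon. New in the product are the B7-C8 bond and a terminal vinyl group made up of C3 and C4. C8 is now a stereocentre bearing hydrogen, the tert-butoxy oxygen, B7 and C4, with its configuration given in the drawn structure. Boron and oxygen now share one carbon atom.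

Geometries from B3LYP-D3(BJ)/def2-SVP; on them electronic energies in the gas phase, barriers from the reactant at its lowest located minimum. The barrier of this step: 18.2 kcal/mol at B3LYP-D3(BJ)/def2-SVP; 15.7 kcal/mol at ωB97M-V/def2-TZVP; the move, -2.5 kcal/mol. Over 87 steps of the class, computed alike, that change has a median of -1.5 kcal/mol; its middle eight tenths run from -2.9 kcal/mol to -0.6 kcal/mol: this step lies inside that span. For a next step of this class computed alike: add the class's median to the barrier at B3LYP-D3(BJ)/def2-SVP and allow for 1.4 kcal/mol: in eight of ten or more of these steps the sum lay that near the barrier at ωB97M-V/def2-TZVP. On this step itself 18.2 kcal/mol with the median added gives 16.7 kcal/mol, 1.0 kcal/mol from the 15.7 kcal/mol at ωB97M-V/def2-TZVP: within that allowance; with nothing added the two barriers lie 2.5 kcal/mol apart; this step is itself among the 87 steps counted.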